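`[CH2:4]=[S+:3][O-:7].Fc1c(F)c(F)c([C:5]#[CH:9])c(F)c1F`

Start with the ring of five atoms in which the bonds change: C4, S3, O7, C5 and C9. You can trace it in the reaction as drawn: `[CH2:4]=[S+:3][O-:7].Fc1c(F)c(F)c([C:5]#[CH:9])c(F)c1F>>Fc1c(F)c(F)c([C:5]2=[CH:9][CH2:4][S:3][O:7]2)c(F)c1F`. The step drawn here, read from left to right, is a 1,3-dipolar cycloaddition of a sulfine (a thiocarbonyl oxide) to an alkyne.

Take the left-hand side one partner at a time. In the sulfine, C4 is a methylene carbon doubly bonded to S3; S3 bears the formal positive charge, and O7, bonded to S3, bears the formal negative charge. The three atoms C4, S3 and O7 form a chain with S3 in the middle. In the alkyne, C5 and C9 share a triple bond. C9 carries a hydrogen, and C5 carries a benzene ring with five fluorine atoms on it.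

Now look at the right-hand side. Two bonds form: C4-C9 and O7-C5. They join the two ends of the chain to the two alkyne carbons, so a ring closes. Count round it and you meet C5, C9, C4, S3 and O7, the same five atoms you began with, and the formal charges are gone. C4-S3 drops to a single bond. C9-C5 is drawn as a double bond in the new ring, and the fluorinated ring stays on C5.

You need two conventions now. The bond orders are of Wiberg's kind, in the IAO basis. Energies are given in electronic energy at B3LYP-D3(BJ)/def2-SVP in the gas phase, unless something else is named, and a barrier is counted from the complex of the two partners.

Where does the transition state lie? The transition state lies at 25% of the stretch of the path in which the bonds change. Judged by how far the bond changes have come, the transition state is early.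

How high is the transition state? The step has a 17.6 kcal/mol barrier in electronic energy above the complex of the two partners at B3LYP-D3(BJ)/def2-SVP in the gas phase. The calculation also gives a 25.3 kcal/mol barrier in electronic energy above the complex of the two partners at ωB97M-V/def2-TZVP//B3LYP-D3(BJ)/def2-SVP in the gas phase.

Next, the two new bonds, C4-C9 and O7-C5. Do they change together or one after the other? Along the path O7-C5 lags behind C4-C9. C4-C9 is half changed at 28% of the stretch of the path in which the bonds change, and O7-C5 is half changed at 69% of that stretch.

Keep your eye on C4-C9 and O7-C5 here: at 49% of the stretch of the path in which the bonds change the electronic energy at B3LYP-D3(BJ)/def2-SVP in the gas phase is 7.0 kcal/mol above the complex of the two partners, with C4-C9 at 1.58 Å (bond order 0.90), O7-C5 at 2.47 Å (0.30). Stay with C4-C9 and O7-C5: at 97% of that stretch the energy is -39.7 kcal/mol, with C4-C9 at 1.52 Å (bond order 1.01), O7-C5 at 1.50 Å (0.94). The point at 97% of that stretch is not the path's end: its energy stands 15.4 kcal/mol above the minimum at the product end of the path. The step as a whole has a -55.1 kcal/mol reaction energy in electronic energy between the minima at the two ends of the path at B3LYP-D3(BJ)/def2-SVP in the gas phase. A basis as small as def2-SVP describes oxidised sulfur poorly. On the same geometries the more reliable ωB97M-V/def2-TZVP gives this step a reaction energy of -45.8 kcal/mol.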